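`O=[C:3]=[CH:9]F.C1C[CH:1]=[CH:8]O1`

A fluorine atom and a hydrogen sit on C9 of the ketene `O=[C:3]=[CH:9]F`, and its neighbour C3 carries the doubly bonded oxygen. In the five-membered ring of `C1C[CH:1]=[CH:8]O1`, the ring oxygen sits on C8 and a ring methylene on C1, and C8 and C1 are the two alkene carbons. The step as drawn is `O=[C:3]=[CH:9]F.C1C[CH:1]=[CH:8]O1>>O=[C:3]1[C@H:9](F)[C@H:1]2CCO[C@@H:8]12`. The step drawn here, read from left to right, is a [2+2] cycloaddition of a ketene with an alkene to a cyclobutanone. The left side holds these two separate molecules; the right side holds the one bicyclic molecule `O=[C:3]1[C@H:9](F)[C@H:1]2CCO[C@@H:8]12`, in which a four-membered ring of C3, C9, C1 and C8 shares C8-C1 with the five-membered ring. Two bonds are new on the product side: C9-C1 links the fluorine-bearing carbon to the methylene-bearing carbon, and C3-C8 links the carbonyl carbon to the oxygen-bearing ring carbon. No bond is gone outright: C9-C3 drops to a single bond, and C8-C1 drops to a single bond. C9, C1 and C8 are drawn as stereocentres. The comparison is of electronic energies in the gas phase; both levels are run on one set of geometries, from B3LYP-D3(BJ)/def2-SVP; each reaction energy is taken between the separate, relaxed molecules of the two sides. At B3LYP/def2-SVP this step's reaction energy is -31.0 kcal/mol; at B3LYP-D3(BJ)/def2-SVP it is -36.3 kcal/mol; that is a shift of -5.3 kcal/mol. Within the class, over 85 counted steps, shifts run from -7.5 kcal/mol to -5.0 kcal/mol in eight cases of ten, with a median of -6.2 kcal/mol; among those counted, this step lies inside that span. With a further step of this class in hand, take 6.2 kcal/mol off its reaction energy at B3LYP/def2-SVP to estimate the one at B3LYP-D3(BJ)/def2-SVP, allowing 1.3 kcal/mol, as far as that span reaches from the median; it is the shift's spread that the margin measures: how near either level comes to the true value is another matter. Worked on this step, -31.0 kcal/mol less 6.2 kcal/mol makes -37.2 kcal/mol; the calculation at B3LYP-D3(BJ)/def2-SVP has -36.3 kcal/mol; 0.9 kcal/mol apart, inside the margin.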